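`C/[C:4](C1OCCO1)=[S+:8]\[O-:7].C[CH:5]=[CH2:2]>>C[C@:4]1(C2OCCO2)[S:8][O:7][CH2:2][C@H:5]1C`

`C/[C:4](C1OCCO1)=[S+:8]\[O-:7].FC(F)(F)[CH:5]=[CH2:2]>>C[C@@:4]1(C2OCCO2)[S:8][O:7][CH2:2][C@@H:5]1C(F)(F)F`

Taken from left to right as drawn, the one reaction is a 1,3-dipolar cycloaddition of a sulfine (a thiocarbonyl oxide) to an alkene and so is the other.

In both the methyl member and the trifluoromethyl member, the left-hand side holds the same sulfine and a terminal alkene. In the sulfine, C4 carries a methyl group and a ring of five atoms, three carbons and two oxygens, attached through the carbon between the two oxygens. C4 is double-bonded to S8, which bears a positive formal charge, and S8 is single-bonded to O7, which bears a negative formal charge. In the alkene, C5 is double-bonded to C2, a methylene end. The right-hand side of each reaction is a single neutral molecule with a new ring of five atoms, running C4, S8, O7, C2, C5 and back to C4. Two bonds form: C4-C5 and O7-C2. C4-S8 drops to a single bond, and C5-C2 drops to a single bond. The formal charges on S8 and O7 are gone. One group differs between the members: the group on C5 is methyl in the methyl member and trifluoromethyl in the trifluoromethyl member. On the left-hand side this group sits on the alkene carbon C5; on the right-hand side it sits on the ring carbon C5, now bonded to C4 and C2. In each member, then, the group stands directly on an atom whose bonds change.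

Lower means more negative or less positive, and a lower member is named only where the two differ by more than 1.0 kcal/mol; right-hand side less left-hand side, taken between the separate, relaxed molecules of the two sides: that is either member's reaction energy; the reaction energies compared are electronic ones, for the gas phase; the same structures, those optimised at B3LYP-D3(BJ)/def2-SVP, are used at both levels.

For the reaction energy at B3LYP-D3(BJ)/def2-SVP the calculation returns -43.3 kcal/mol for the methyl member and -43.4 kcal/mol for the trifluoromethyl member: too close to call, the difference being 0.1 kcal/mol.

Taken at ωB97M-V/def2-TZVP, the reaction energy is -35.1 kcal/mol in the methyl member's case and -33.5 kcal/mol in the trifluoromethyl member's; the difference comes to 1.6 kcal/mol, and the lower value belongs to the methyl member.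

The trifluoromethyl member's reaction energy less the methyl member's equals the energy of an exchange on paper, in which the trifluoromethyl member's reaction runs forwards and the methyl member's backwards.

The methyl member's reaction energy shifts by +8.2 kcal/mol between B3LYP-D3(BJ)/def2-SVP and ωB97M-V/def2-TZVP; the trifluoromethyl member's shifts by +9.9 kcal/mol; with its sign, the difference is -0.1 kcal/mol before and +1.6 kcal/mol after the change, 1.7 kcal/mol apart.

For this class the count runs over 480 pairs, which draw on 376 reactions: by size, reaction energies shift by 8.2 kcal/mol in the median and differences change by 0.8 kcal/mol; eight in ten differences change by no more than 1.7 kcal/mol; of 374 pairs with a lower member at B3LYP-D3(BJ)/def2-SVP, that member is still the lower at ωB97M-V/def2-TZVP in 318, the other one in 3, and the call is too close in 53; this pair was itself counted.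

Given a further pair from this class, the difference at B3LYP-D3(BJ)/def2-SVP serves as the estimate at ωB97M-V/def2-TZVP, to within 1.7 kcal/mol eight times out of ten; the ranking is kept in 318 of 374 ranked pairs; for a single reaction energy the median shift is 8.2 kcal/mol, two times the difference's 0.8 kcal/mol or more; the 1.7 kcal/mol reflects how the differences scatter, not how accurate either level is.

Held against that rule, this pair's difference changes by 1.7 kcal/mol, within the rule's 1.7 kcal/mol; no ranking can be given at B3LYP-D3(BJ)/def2-SVP; at ωB97M-V/def2-TZVP the methyl member is the lower.

How often such an estimate holds was counted on some computed cases of the class; for further cases it may hold less often.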